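How high is the barrier when this nitrile sulfide adds across vinyl acetate, and which bonds change in that step?

Let us read the groups off the drawn reaction, `COC(=O)C[C:1]#[N+:2][S-:3].CC(=O)O[CH:6]=[CH2:9]>>COC(=O)C[C:1]1=[N:2][S:3][CH2:9][C@H:6]1OC(C)=O`. The left partner ends in a chain of three atoms: C1 is triple-bonded to N2, and N2 is bonded to S3. N2 carries a formal positive charge and S3 a formal negative one. C1 bears a methylene group, and that methylene is bonded to the carbonyl carbon of a methyl ester. The ester group therefore stands one carbon away from C1. S3 bears no group at all, so the two ends of the chain look quite different as drawn: a substituted carbon at C1 and a bare sulfur at S3.

The right partner has two carbons joined by a double bond. C6 bears one hydrogen and the oxygen of the acetate group. C9 is the methylene end, with two hydrogens and no other group.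

Now see how the ends can meet. The chain offers C1 and S3, and the double bond offers C6 and C9, so two pairings can be drawn: C1 with C6 and S3 with C9, or C1 with C9 and S3 with C6. The drawn product has the pairing of C1 with C6 and of S3 with C9. The acetate-bearing carbon C6 thus stands next to C1, and the methylene C9 stands next to sulfur. The product ring holds five atoms: three carbons, one nitrogen and one sulfur. Both formal charges are gone from the product, where N2 is a neutral ring atom, doubly bonded to C1 and singly bonded to S3. C6 is a stereocentre in the product, drawn in one configuration. The ester chain on C1 and the acetate oxygen on C6 appear in the product just as they stand in the partners.

Energies are electronic, at B3LYP-D3(BJ)/def2-SVP; the barrier is counted from the complex of the two partners; each number in a solvent rests on single points at the gas-phase geometries and is set against the gas phase; 0.5 kcal/mol or less counts as about the same. The calculation gives this ring closure a barrier of 13.1 kcal/mol in the gas phase. For acetonitrile, the conductor-like model raises the barrier by 1.5 kcal/mol; SMD raises it by 1.4 kcal/mol. For toluene, the conductor-like model raises the barrier by 0.7 kcal/mol; SMD raises it by 0.8 kcal/mol. Of the two solvents in the conductor-like model, acetonitrile gives the higher barrier, by 0.8 kcal/mol. By charge is meant the IAO charge. The labelled atoms are C1, N2 and S3 of the three-atom chain and C6 and C9 of the double bond: C1-C6 forms, S3-C9 forms, C1-N2 drops to a double bond and C6-C9 drops to a single bond. The labelled atoms bear about as much charge, whatever its sign, at the transition state as at the reactant end of the path. Of every 100 steps computed alike whose labelled atoms bear about as much charge, signs aside, at the transition state, acetonitrile in the conductor-like model lowers the barrier in 48, leaves it about the same in 35 and raises it in 17: this step is one of the 17 with the higher barrier; in SMD acetonitrile raises this step's barrier.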